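Note to self, the step as drawn: `COC(=O)C[C:10](=[O:4])[CH:5]=[C:8]=[O:6].C[C:9](C(F)(F)F)=[O:7]>>COC(=O)C[C:10]1=[CH:5][C:8](=[O:6])[O:7][C@@:9](C)(C(F)(F)F)[O:4]1`. C10 holds O4 as a ketone oxygen and carries the ester group through a methylene link. C5 joins C10 to the ketene carbon C8, which holds O6. C9, the ketone carbon of the other partner, bears a methyl group, a trifluoromethyl group and O7. O4-C9 and C8-O7 are the new bonds. C10-C5 rises to a double bond. O4-C10 drops to a single bond, and so do C5-C8 and C9-O7.

As drawn, from left to right, this step is a [4+2] cycloaddition of an alpha-oxoketene with a carbonyl compound to a 1,3-dioxin-4-one.

The forecaster pictured the ketene partner as already holding the arrangement that ring closure needs. It reasoned that C8 could take the lone pair of O7 without twisting the chain out of plane. The forecaster expected the trifluoromethyl group to draw electron density from C9, and it reasoned that O4 should attack there easily. The forecaster concluded that the addition should go easily and that the trifluoromethyl group should ease it further. For the whole step the forecaster expected a downhill reaction. It reasoned that the conjugation of the ketene partner and the substitution at C9 should limit the gain. It also argued that the trifluoromethyl group should weaken the ketone carbonyl and make the addition more exothermic than for an ordinary ketone.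

A note on convention: what follows is electronic energy at ωB97M-V/def2-TZVP on geometries from B3LYP-D3(BJ)/def2-SVP in the gas phase wherever nothing else is named, with each barrier counted from the separated molecules. Starting from the bare energy, the step has a barrier of 2.7 kcal/mol in electronic energy above the separated molecules at ωB97M-V/def2-TZVP//B3LYP-D3(BJ)/def2-SVP in the gas phase. The blind forecast of 8.0 kcal/mol for the barrier in electronic energy above the separated molecules at ωB97M-V/def2-TZVP//B3LYP-D3(BJ)/def2-SVP in the gas phase was 5.3 kcal/mol too high.

Now the other kinds of energy. Zero-point energy is the vibrational energy a molecule keeps even at its lowest level. With that term included, the step shows a barrier of 4.4 kcal/mol in electronic energy with zero-point energy above the separated molecules at ωB97M-V/def2-TZVP//B3LYP-D3(BJ)/def2-SVP in the gas phase. Enthalpy comes next, with a barrier of 3.7 kcal/mol in enthalpy above the separated molecules at ωB97M-V/def2-TZVP//B3LYP-D3(BJ)/def2-SVP in the gas phase. Going from electronic energy to free energy (harmonic, 1 atm) at B3LYP-D3(BJ)/def2-SVP in the gas phase raises the barrier, counted from the separated molecules, by 15.6 kcal/mol. Free energy brings a barrier of 18.3 kcal/mol in free energy (harmonic, 1 atm) above the separated molecules at ωB97M-V/def2-TZVP//B3LYP-D3(BJ)/def2-SVP in the gas phase. Treating the low modes after Grimme leaves a barrier of 19.0 kcal/mol in free energy (low modes after Grimme, 1 atm) above the separated molecules at ωB97M-V/def2-TZVP//B3LYP-D3(BJ)/def2-SVP in the gas phase. The standard state comes last, with a barrier of 16.4 kcal/mol in free energy (harmonic, 1 M) above the separated molecules at ωB97M-V/def2-TZVP//B3LYP-D3(BJ)/def2-SVP in the gas phase and a barrier of 17.1 kcal/mol in free energy (low modes after Grimme, 1 M) above the separated molecules at ωB97M-V/def2-TZVP//B3LYP-D3(BJ)/def2-SVP in the gas phase.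

Next question: where does the count start? Counted from the complex of the two partners the barrier in electronic energy at B3LYP-D3(BJ)/def2-SVP in the gas phase is 11.8 kcal/mol higher than counted from the separated molecules. Keep basis-set superposition in mind: with a double-zeta basis, partners that sit close use each other's basis functions, so the complex and the saddle point both come out a few kcal/mol too low relative to the separated molecules. The step also has a barrier of 11.0 kcal/mol in electronic energy above the complex of the two partners at ωB97M-V/def2-TZVP//B3LYP-D3(BJ)/def2-SVP in the gas phase. From the same complex, free energy comes to a barrier of 13.1 kcal/mol in free energy (harmonic, 1 atm) above the complex of the two partners at ωB97M-V/def2-TZVP//B3LYP-D3(BJ)/def2-SVP in the gas phase. The Grimme treatment of the low modes gives a barrier of 12.7 kcal/mol in free energy (low modes after Grimme, 1 atm) above the complex of the two partners at ωB97M-V/def2-TZVP//B3LYP-D3(BJ)/def2-SVP in the gas phase.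

Last, where the step leads. The path ends with a reaction energy of -20.2 kcal/mol in electronic energy between the minima at the two ends of the path at ωB97M-V/def2-TZVP//B3LYP-D3(BJ)/def2-SVP in the gas phase. The geometry method gives a reaction energy of -18.8 kcal/mol in electronic energy between the minima at the two ends of the path at B3LYP-D3(BJ)/def2-SVP in the gas phase. The separate molecules give a reaction energy of -30.8 kcal/mol in electronic energy between the separate, relaxed molecules of the two sides at ωB97M-V/def2-TZVP//B3LYP-D3(BJ)/def2-SVP in the gas phase. The blind forecast of -22.0 kcal/mol for the reaction energy in electronic energy between the separate, relaxed molecules of the two sides at ωB97M-V/def2-TZVP//B3LYP-D3(BJ)/def2-SVP in the gas phase was 8.8 kcal/mol too high.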